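I start at the reactant end, with nothing yet changed. The molecule is `C[O:2][C:4](=[O:8])/[CH:1]=N/O`. I read the connections as drawn. C4 is the ester carbon. It holds three partners: the methoxy oxygen O2, the carbonyl oxygen O8, and the oxime carbon C1. C1 and O2 are both attached to C4 and have no bond to each other.

Now the product side. I see `[O+:8]#[C-:4]` and `C[O:2]/[CH:1]=N/O`. C4 leaves with O8 alone. O2 ends up on C1. So the list writes itself. C1-O2 forms. C4-C1 breaks. C4-O2 breaks. The three atoms C1, O2 and C4 make a three-membered ring at the transition state, and O8 hangs outside that ring on C4.

What is open? Where on the path does the transition state lie? Do the two bonds to C4 give way at once, or one and then the other? How high is the top?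

I need conventions to go on. For the energies: unless something else is named, an energy here is an electronic energy at B3LYP-D3(BJ)/def2-SVP in the gas phase, and a barrier is counted from the minimum at the reactant end of the path. For the bonds: the bond orders are of Wiberg's kind, in the IAO basis.

I take a point near the start of the stretch and look at the three ring atoms, chiefly at the gap between C1 and O2. In the calculation, at 1% of the stretch of the path in which the bonds change the electronic energy at B3LYP-D3(BJ)/def2-SVP in the gas phase is 10.1 kcal/mol above the minimum at the reactant end of the path, with C1-O2 at 2.37 Å (bond order 0.04), C4-C1 at 1.50 Å (0.94), C4-O2 at 1.36 Å (1.00).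

Next I want the top itself. Where on the path is it? The computed path says that the transition state comes at 62% of the stretch of the path in which the bonds change. I look at the same three bonds there: at 62% of the stretch of the path in which the bonds change the electronic energy at B3LYP-D3(BJ)/def2-SVP in the gas phase is 79.9 kcal/mol above the minimum at the reactant end of the path, with C1-O2 at 1.67 Å (bond order 0.53), C4-C1 at 1.54 Å (0.86), C4-O2 at 1.86 Å (0.45).

Now the height, given as a barrier. The path's own level yields a barrier in electronic energy above the minimum at the reactant end of the path at B3LYP-D3(BJ)/def2-SVP in the gas phase that comes to 79.9 kcal/mol. A second level, on the same geometry, returns a barrier in electronic energy above the minimum at the reactant end of the path at ωB97M-V/def2-TZVP//B3LYP-D3(BJ)/def2-SVP in the gas phase that comes to 80.5 kcal/mol.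

I move on past the top. What I want to see now is how C4 is still held, on the side of C1 and on the side of O2, and what lies between C1 and O2. On the product side of the saddle point, at 75% of the stretch of the path in which the bonds change the electronic energy at B3LYP-D3(BJ)/def2-SVP in the gas phase is 66.6 kcal/mol above the minimum at the reactant end of the path, with C1-O2 at 1.47 Å (bond order 0.85), C4-C1 at 1.72 Å (0.56), C4-O2 at 2.04 Å (0.23).

One question is left: the sequence of the two bonds that C4 gives up. Each has its own midpoint. For the bond to oxygen, C4-O2 reaches half of its change at 56% of the stretch of the path in which the bonds change. For the bond to carbon, C4-C1 reaches half of its change at 77% of that stretch. As for the sequence, along the path C4-C1 lags behind C4-O2.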